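At the reactant end of the path, before any bond has started to change, there is one open-chain molecule, a thiocyanate with its sulfur on an allylic carbon. The step as drawn is `C[C@@H:3]([CH:7]=[CH2:6])[S:1][C:2]#[N:8]>>C/[CH:3]=[CH:7]/[CH2:6][N:8]=[C:2]=[S:1]`. As drawn, from left to right, this step is a [3,3]-sigmatropic rearrangement of an allylic cyanate or thiocyanate to an isocyanate or isothiocyanate.

Start with the reactant. C3 is a saturated carbon and a stereocentre, and it carries four different substituents: a hydrogen, a methyl group, S1 and the vinyl group built from C7 and C6. C7 bears one hydrogen. C6 is the methylene end of that vinyl group, bears two hydrogens and carries no further substituent. S1 is a divalent sulfur that links C3 to C2. C2 and N8 make up the cyano group, joined by a triple bond, and N8 stands at the open end of the molecule with nothing on it beyond C2.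

Two three-atom units take part. The carbons C3, C7 and C6 are one of them; S1, C2 and N8 are the other. In the reactant S1-C3 links one end of each unit. In the step, N8-C6 forms and joins the opposite ends, and S1-C3 breaks. These are the one bond formed and the one bond broken. The remaining four bonds of the two units change order as drawn: C2-S1 rises to a double bond, N8-C2 drops to a double bond, C3-C7 rises to a double bond, and C7-C6 drops to a single bond. At the saddle point the six reacting atoms form a ring.

The product is again an open chain, with its groups in new places. C6 is now a methylene carbon between C7 and N8. C3 keeps its methyl group and its hydrogen, has lost its bond to sulfur and has ceased to be a stereocentre, and the alkene between C3 and C7 is drawn trans. N8, C2 and S1 form the isothiocyanate group, with S1 at the end of the chain. The methyl group on C3 is the one carbon substituent that this step bears at the termini of its allyl unit.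

At B3LYP-D3(BJ)/def2-SVP in the gas phase: electronic energies, counted from the minimum at the reactant end of the path; a bond's progress is the share made of its change in Wiberg bond order between the path's two ends. 16.2 kcal/mol up to the saddle point, -12.7 kcal/mol from end to end of the path. At the saddle point N8-C6 measures 2.17 Å (bond order 0.28) and S1-C3 measures 2.63 Å (bond order 0.30). The 162 steps of its class, computed alike, have a median of 38% for how far the two forming and breaking bonds have come at the saddle point, and eight of ten lie between 34% and 41%; here it is 48% on the mean: this step lies over the upper end of that span. Cut in two at their median reaction energy, -29.8 kcal/mol, these steps part so: the more downhill half has its saddle points at a median of 36%, the other half at 40%: in this class the bonds have come less far at the saddle points of the more downhill steps; this step is of the less downhill half. Beside two other classes computed alike, from the most downhill on, each with its median reaction energy and the median of how far the bonds have come at its saddle points: an intramolecular Diels-Alder reaction, 166 steps: -36.3 kcal/mol, 35%; this step's class, 162 steps: -29.8 kcal/mol, 38%; a loss of carbon dioxide from a 1,3,4-oxathiazol-2-one to a nitrile sulfide, 44 steps: +8.6 kcal/mol, 62%. Eight of ten or more of the steps of this step's class keep within 4 points of its median; allow for as much on a next step of the class; less far the more downhill that next step is. On the same geometries the more reliable ωB97M-V/def2-TZVP puts this step's barrier about 8 kcal/mol higher than B3LYP-D3(BJ)/def2-SVP does, which would make it about 24 kcal/mol. For steps of this kind ωB97M-V/def2-TZVP puts the reaction energy about 6 kcal/mol higher than B3LYP-D3(BJ)/def2-SVP does, which would make it about -7 kcal/mol for this step. At ωB97M-V/def2-TZVP the median reaction energy for this step's class would be about -24 kcal/mol in place of -29.8 kcal/mol. At ωB97M-V/def2-TZVP the median reaction energy for the loss of carbon dioxide from a 1,3,4-oxathiazol-2-one to a nitrile sulfide would be about +18 kcal/mol in place of +8.6 kcal/mol.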